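`C=C[CH2:9][CH2:6][S@:4](C)=[O:2]`

You asked: across these six methyl sulfoxides, what goes along with the height of the elimination barrier?

Let us begin with the drawings, and with what sits on the reacting atoms. Every member has a methyl group and the oxygen O2 on S4. S4 is joined to C6, C6 is joined to C9, and C9 bears the hydrogen H9. Take the but-3-enyl member as a model: `C=C[CH2:9][CH2:6][S@:4](C)=[O:2]>>C=C[CH:9]=[CH2:6].C[S:4][OH:2]`. In this step H9-O2 forms, H9-C9 breaks, C6-S4 breaks, S4-O2 drops to a single bond and C9-C6 rises to a double bond. These same bonds change in all six members, and the sulfur part leaves each time as `CSO`.

What differs is the carbon group on S4, and the members fall into two groups. In four of them C6 is a plain methylene end and the varied part sits on C9. The but-3-enyl member has a vinyl group on C9, and its alkene product is `C=C[CH:9]=[CH2:6]`. The 2-acetoxyethyl member has the acetoxy oxygen directly on C9. The 3-chloropropyl member has a chloromethyl group on C9, and the 3,3,3-trifluoropropyl member has a trifluoromethyl group in that place.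

In the other two members, C6 and C9 both lie in a ring. The cyclobutyl member, `C[S@@](=O)C1CCC1`, holds them in a ring of four carbons, and its product `[CH:9]1=[CH:6]CC1` keeps that ring with the new double bond inside it. The 2-oxocyclohexyl member, `C[S@:4](=[O:2])[C@H:6]1[CH2:9]CCCC1=O`, holds them in a ring of six carbons with C6 bonded to the carbonyl carbon. Its product is `O=C1C=CCCC1`.

With only these drawings in hand, what might one guess? The forecaster reasoned that the order should depend on the acidity of H9, the stabilisation of the new double bond and the cost of the geometry. The forecaster expected that the but-3-enyl member would have the lowest barrier, with an allylic H9 and a conjugated diene to help. The 2-oxocyclohexyl member should come next, with a conjugated enone forming and the carbonyl group easing the loss of sulfur. The 3,3,3-trifluoropropyl member should come after that, with the trifluoromethyl group making H9 more acidic. The 2-acetoxyethyl member should then have a moderate barrier, with a weaker inductive pull and some mild help from the oxygen lone pair. The 3-chloropropyl member should stand close to an unactivated alkyl case, with its chlorine one carbon further away. The cyclobutyl member should have the highest barrier, with a double bond to build inside a small ring and distorting ring angles to bear.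

Before any energy, one convention: barriers are counted from the reactant at its lowest located minimum; unless something else is named they are given in electronic energy, in the gas phase, at ωB97M-V/def2-TZVP//B3LYP-D3(BJ)/def2-SVP.

On the sequence of the six: the blind forecast that the barriers would rise in the order the but-3-enyl member, the 2-oxocyclohexyl member, the 3,3,3-trifluoropropyl member, the 2-acetoxyethyl member, the 3-chloropropyl member and the cyclobutyl member does not hold: in rising order of the barrier in electronic energy above the reactant at its lowest located minimum at ωB97M-V/def2-TZVP//B3LYP-D3(BJ)/def2-SVP in the gas phase: the 2-oxocyclohexyl member, 33.3 kcal/mol, and the but-3-enyl member, 33.6 kcal/mol, and the 3,3,3-trifluoropropyl member, 33.9 kcal/mol, about the same; the 3-chloropropyl member, 35.8 kcal/mol; the 2-acetoxyethyl member, 39.0 kcal/mol, and the cyclobutyl member, 39.8 kcal/mol, about the same. The six barriers span a range of 6.5 kcal/mol between the lowest and the highest value of the barrier in electronic energy above the reactant at its lowest located minimum at ωB97M-V/def2-TZVP//B3LYP-D3(BJ)/def2-SVP in the gas phase in the series.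

Now the reaction energies. In rising order of the reaction energy in electronic energy between the separate, relaxed molecules of the two sides at ωB97M-V/def2-TZVP//B3LYP-D3(BJ)/def2-SVP in the gas phase: the 2-oxocyclohexyl member, 14.6 kcal/mol, and the but-3-enyl member, 15.3 kcal/mol, about the same; the 2-acetoxyethyl member, 17.8 kcal/mol; the 3-chloropropyl member, 20.1 kcal/mol; the 3,3,3-trifluoropropyl member, 21.5 kcal/mol; the cyclobutyl member, 24.4 kcal/mol.

Does the reaction energy go along with the barrier here?

Among the six members, in eight of the eleven pairs that differ in both, the lower barrier in electronic energy above the reactant at its lowest located minimum at ωB97M-V/def2-TZVP//B3LYP-D3(BJ)/def2-SVP in the gas phase goes with the lower reaction energy between the separate, relaxed molecules of the two sides, in the other three with the higher: the two do not go one way together.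

Next come the distances at the transition state, beginning with C6-S4. In rising order of the length of C6-S4 at the transition state: the 3,3,3-trifluoropropyl member, 2.32 Å, and the but-3-enyl member, 2.32 Å, about the same; the 3-chloropropyl member, 2.37 Å; the 2-acetoxyethyl member, 2.41 Å, and the cyclobutyl member, 2.43 Å, about the same; the 2-oxocyclohexyl member, 2.50 Å.

Does the C6-S4 distance go along with the barrier?

Among the six members, in eight of the eleven pairs that differ in both, the lower barrier in electronic energy above the reactant at its lowest located minimum at ωB97M-V/def2-TZVP//B3LYP-D3(BJ)/def2-SVP in the gas phase goes with the shorter C6-S4 distance at the transition state, in the other three with the longer: the two do not go one way together.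

The next distance to read is H9-O2. In rising order of the length of H9-O2 at the transition state: the 3,3,3-trifluoropropyl member, 1.21 Å; the 3-chloropropyl member, 1.25 Å, and the cyclobutyl member, 1.25 Å, and the 2-acetoxyethyl member, 1.27 Å, and the but-3-enyl member, 1.28 Å, about the same; the 2-oxocyclohexyl member, 1.32 Å.

And does the H9-O2 distance go along with the barrier?

Among the six members, in three of the six pairs that differ in both, the lower barrier in electronic energy above the reactant at its lowest located minimum at ωB97M-V/def2-TZVP//B3LYP-D3(BJ)/def2-SVP in the gas phase goes with the shorter H9-O2 distance at the transition state, in the other three with the longer: the two do not go one way together; in five further pairs the barrier differs though that distance does not.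

The remaining distance to read is H9-C9. In rising order of the length of H9-C9 at the transition state: the 2-oxocyclohexyl member, 1.30 Å; the but-3-enyl member, 1.34 Å, and the 2-acetoxyethyl member, 1.35 Å, and the cyclobutyl member, 1.36 Å, and the 3-chloropropyl member, 1.37 Å, about the same; the 3,3,3-trifluoropropyl member, 1.41 Å.

How far have the bonds come at that point? For this question, bond orders are Wiberg bond orders in the IAO basis, at B3LYP-D3(BJ)/def2-SVP. Across the series, the transition state is central in all six members. Look at the four-membered ring: H9-O2, H9-C9 and C6-S4 are about equally far along at the transition state of the cyclobutyl member. Its values are these: H9-O2 has covered 53% of the way to its product bond order at the transition state of the cyclobutyl member, H9-C9 has covered 55% of the way to its product bond order and C6-S4 has covered 55% of the way to its product bond order. Among the open chains, H9-O2, H9-C9 and C6-S4 are about equally far along at the transition state of the 2-acetoxyethyl member. Now turn to the six-membered ring, where at the transition state of the 2-oxocyclohexyl member, H9-C9 and H9-O2 are about equally far along. Its values complete the reading: H9-O2 has covered 44% of the way to its product bond order at the transition state of the 2-oxocyclohexyl member, H9-C9 has covered 46% of the way to its product bond order and C6-S4 has covered 56% of the way to its product bond order.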